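`C[C:6](=[CH2:1])[CH-:9][N+:5]#[C:3]c1ccc(Br)cc1`

A: On the left, C6 carries a methyl group and is double-bonded to the methylene end C1. Its other neighbour is C9, which holds one hydrogen and the formal minus charge. C9 is bonded to N5, which bears the formal plus charge. N5 is triple-bonded to C3, and C3 carries a para-bromophenyl ring.

B: Write out the whole step.

A: `C[C:6](=[CH2:1])[CH-:9][N+:5]#[C:3]c1ccc(Br)cc1>>C[C:6]1=[CH:9][N:5]=[C:3](c2ccc(Br)cc2)[CH2:1]1`

B: What changes as drawn?

A: C3-C1 forms. C6-C1 drops to a single bond, and C9-C6 rises to a double bond. C3-N5 is drawn triple on the left and double on the right. The product holds a five-membered ring.

B: Which atoms end up as neighbours?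

A: C1 now links C3 and C6. C6 keeps its methyl group, and C3 keeps the aryl ring. The step drawn here, read from left to right, is a 1,5-electrocyclisation of a C-vinyl nitrile ylide.

B: Then three things are open. How high is the barrier? From which point is it counted? How far does the number move with the method?

A: Take the height. The level is ωB97M-V/def2-TZVP//B3LYP-D3(BJ)/def2-SVP in the gas phase and the energies are given in electronic energy, unless something else is named; a barrier is counted from the reactant at its lowest located minimum. The calculation gives a barrier in electronic energy above the reactant at its lowest located minimum at ωB97M-V/def2-TZVP//B3LYP-D3(BJ)/def2-SVP in the gas phase that comes to 10.7 kcal/mol.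

B: That count starts at the reactant's lowest minimum. The minimum at the reactant end of the path is a starting point of its own. What does the count from there come to?

A: The same saddle point then carries a barrier in electronic energy above the minimum at the reactant end of the path at ωB97M-V/def2-TZVP//B3LYP-D3(BJ)/def2-SVP in the gas phase that comes to 9.5 kcal/mol.

B: Now the method. With the geometries kept, what do the other levels give?

A: The barrier in electronic energy above the reactant at its lowest located minimum in the gas phase, always with the saddle point and the minima on both sides as optimised at B3LYP-D3(BJ)/def2-SVP, comes to 12.8 kcal/mol at B3LYP-D3(BJ)/def2-SVP, 11.7 kcal/mol at B3LYP-D3(BJ)/6-31G(d), 13.0 kcal/mol at M06-2X/6-31G(d), 12.4 kcal/mol at ωB97X-D/def2-TZVP and 10.7 kcal/mol at ωB97M-V/def2-TZVP.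

B: And each one against the level of the geometries themselves?

A: Take the first alternative: in electronic energy in the gas phase, the change from B3LYP-D3(BJ)/def2-SVP to B3LYP-D3(BJ)/6-31G(d)//B3LYP-D3(BJ)/def2-SVP lowers the barrier, counted from the reactant at its lowest located minimum, by 1.1 kcal/mol. For the next two, in electronic energy in the gas phase, the change from B3LYP-D3(BJ)/def2-SVP to M06-2X/6-31G(d)//B3LYP-D3(BJ)/def2-SVP moves the barrier, counted from the reactant at its lowest located minimum, by 0.2 kcal/mol, which counts as about the same, and in electronic energy in the gas phase, the change from B3LYP-D3(BJ)/def2-SVP to ωB97X-D/def2-TZVP//B3LYP-D3(BJ)/def2-SVP moves the barrier, counted from the reactant at its lowest located minimum, by 0.4 kcal/mol, which counts as about the same.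

B: The continuum models remain. What do they do to the barrier?

A: Take one solvent: going from the gas phase to a conductor-like polarizable continuum model of acetonitrile at B3LYP-D3(BJ)/def2-SVP, in electronic energy, moves the barrier, counted from the reactant at its lowest located minimum, by 0.1 kcal/mol, which counts as about the same, and going from the gas phase to the SMD (solvation model based on density) continuum model of acetonitrile at B3LYP-D3(BJ)/def2-SVP, in electronic energy, moves the barrier, counted from the reactant at its lowest located minimum, by 0.2 kcal/mol, which counts as about the same. For the second solvent, going from the gas phase to a conductor-like polarizable continuum model of toluene at B3LYP-D3(BJ)/def2-SVP, in electronic energy, moves the barrier, counted from the reactant at its lowest located minimum, by 0.1 kcal/mol, which counts as about the same, and going from the gas phase to the SMD (solvation model based on density) continuum model of toluene at B3LYP-D3(BJ)/def2-SVP, in electronic energy, moves the barrier, counted from the reactant at its lowest located minimum, by 0.6 kcal/mol, which counts as about the same.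

B: Where does the step lead?

A: The step has a -51.5 kcal/mol reaction energy in electronic energy between the minima at the two ends of the path at ωB97M-V/def2-TZVP//B3LYP-D3(BJ)/def2-SVP in the gas phase. It also has a -44.3 kcal/mol reaction energy in electronic energy between the minima at the two ends of the path at B3LYP-D3(BJ)/def2-SVP in the gas phase.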